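I start with what is drawn. In `o1[cH:5][cH:1][cH:4][cH:8]1` the ring oxygen stands between C5 and C8. Each of those two carbons carries one hydrogen and sits next to that oxygen. C1 and C4 are the other two ring carbons, bonded to each other, with one hydrogen each. Now the partner, `Fc1ccc([CH:6]=[O:7])cc1`. C6 is the carbonyl carbon. It carries one hydrogen and a benzene ring with fluorine opposite the carbonyl group. O7 is the carbonyl oxygen, and it carries nothing else.

I pair the ends. C5 takes C6, and C8 takes O7. Written out with labels, the reaction is `o1[cH:5][cH:1][cH:4][cH:8]1.Fc1ccc([CH:6]=[O:7])cc1>>Fc1ccc([C@@H:6]2[C@@H:5]3O[C@@H:8]([CH:4]=[CH:1]3)[O:7]2)cc1`. I go through the bonds one at a time. C5-C6 forms. C8-O7 forms. C1-C4 rises to a double bond. C5-C1 drops to a single bond, and C4-C8 drops to a single bond. C6-O7 drops to a single bond. The ring oxygen stays bonded to C5 and C8 throughout. The reacting atoms form a ring of six atoms at the transition state: C5, C1, C4, C8, O7 and C6.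

Here is the fork. The list of bonds is one list for both paths. What parts them is the name. One path is exo and ends at `Fc1ccc([C@H:6]2[O:7][C@@H:8]3[CH:4]=[CH:1][C@H:5]2O3)cc1`. The other is endo and ends at `Fc1ccc([C@@H:6]2[O:7][C@@H:8]3[CH:4]=[CH:1][C@H:5]2O3)cc1`. I compare the two drawings. The atoms and connections are the same, and the difference lies in the configuration at C6, the carbon that carries the fluorinated ring.

Three things are open. How far along is each path at its transition state? How high is each barrier? Do the two paths part anywhere in the new bonds?

I take the transition states now. I am going to speak of bond change, and bond orders are Wiberg bond orders in the IAO basis, at B3LYP-D3(BJ)/def2-SVP. Where does each saddle point stand? The transition state is central in both paths.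

Next comes the height. I need my terms fixed for that: the level is ωB97M-V/def2-TZVP//B3LYP-D3(BJ)/def2-SVP in the gas phase and the energies are given in electronic energy, unless something else is named; a barrier is counted from the separated molecules. I set the two paths side by side. The barrier in electronic energy above the separated molecules at ωB97M-V/def2-TZVP//B3LYP-D3(BJ)/def2-SVP in the gas phase on the exo path, 26.7 kcal/mol, and that on the endo path, 26.0 kcal/mol, are about the same. I look at the gap between them: the barrier in electronic energy above the separated molecules at ωB97M-V/def2-TZVP//B3LYP-D3(BJ)/def2-SVP in the gas phase of the endo path and that of the exo path lie 0.7 kcal/mol apart, which counts as about the same. For the verdict on the fork, the endo path and the exo path lie too close to name a winner.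

Now I look for what sets the two transition states apart. I begin with the two new bonds, C5-C6 and C8-O7. Does either path stand apart in them? The two paths are about the same in the C5-C6 distance, the C8-O7 distance, the share of its change in bond order that C5-C6 has made and the share of its change in bond order that C8-O7 has made, all at the transition state.

I move on to the end of each path, the two products with their two configurations at C6. The reaction energy in electronic energy between the separate, relaxed molecules of the two sides at ωB97M-V/def2-TZVP//B3LYP-D3(BJ)/def2-SVP in the gas phase on the exo path, 5.5 kcal/mol, and that on the endo path, 5.4 kcal/mol, are about the same.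

Last, I read the two barriers at the level of the geometries themselves. The barrier in electronic energy above the separated molecules at B3LYP-D3(BJ)/def2-SVP in the gas phase on the exo path, 26.5 kcal/mol, and that on the endo path, 25.8 kcal/mol, are about the same.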